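`CC(C)(C)O[C@:1]1(C)[CH2:2][N:3](C)[C:8]1=O`

Two bonds have to break, C1-C8 and C2-N3, in the reaction drawn as `CC(C)(C)O[C@:1]1(C)[CH2:2][N:3](C)[C:8]1=O>>C[N:3]=[C:8]=O.CC(C)(C)O[C:1](C)=[CH2:2]`. The atoms that stay bonded change too: C1-C2 rises to a double bond, and N3-C8 rises to a double bond. The step drawn here, read from left to right, is a [2+2] cycloreversion of a beta-lactam to an alkene and an isocyanate.

What sits on the reacting atoms? The four-membered ring runs through C1, C2, N3 and C8. C1 carries a methyl group and the oxygen of the tert-butoxy group, C2 is a methylene, N3 bears a methyl group, and C8 is the carbonyl carbon. What has to be known, then? Do the two ring bonds part in one motion, or does an intermediate stand between them? And which of them goes first?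

Begin with geometry. The reactant has C1-C8 at 1.57 Å at the reactant end of the path and C2-N3 at 1.46 Å. The optimised saddle point has lengths of 1.82 Å for C1-C8 and 2.26 Å for C2-N3 at the transition state. Can lengths of two different bonds be compared directly, or is another measure needed? Here by bond order is meant the Wiberg bond order in the IAO basis, by charge the IAO charge, at B3LYP-D3(BJ)/def2-SVP. In these terms, the bond order of C1-C8 at the transition state, 0.52, is larger than that of C2-N3, 0.26. Progress can be put as a share of each bond's whole change: C1-C8 has made 41% of its change in bond order at the transition state, and C2-N3 has made 74% of its change in bond order. As for the sequence, along the path C2-N3 changes before C1-C8. Is there a stop on the way? In the calculation, the path runs in one stage.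

What of the two bonds that gain order? The same structure has C1-C2 with a bond order of 1.25 at the transition state and N3-C8 with a bond order of 1.45. Does the nitrogen take up electrons as its ring bond opens? Beside a charge of -0.17 e on N3 at the reactant end of the path stands a charge of -0.39 e on N3 at the transition state.

Where between reactant and products does this structure lie? The two breaking bonds have made 57% of their change in bond order on average, and this is a central transition state.

Only now comes the question of cost, and it needs a convention: what follows is electronic energy at ωB97X-D/def2-TZVP on geometries from B3LYP-D3(BJ)/def2-SVP in the gas phase, with each barrier counted from the minimum at the reactant end of the path, wherever nothing else is named. How high is the pass? The calculation arrives at a barrier of 62.4 kcal/mol above the minimum at the reactant end of the path, in electronic energy at ωB97X-D/def2-TZVP//B3LYP-D3(BJ)/def2-SVP in the gas phase. Where does the step end? The path finishes with a 10.0 kcal/mol reaction energy between the minima at the two ends of the path, in electronic energy at ωB97X-D/def2-TZVP//B3LYP-D3(BJ)/def2-SVP in the gas phase.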